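Reading `CCO[c:9]1nc[cH:6][n:8][n:2]1.c1cc(C[C:4]#[CH:5])co1>>CCO[c:9]1nc[cH:6][cH:5][c:4]1Cc1ccoc1.[N:8]#[N:2]` for the bonds to be made and broken gives C9-C4 and C6-C5 as the new ones and C9-N2 and N8-C6 as the ones to go. As drawn, from left to right, this step is a Diels-Alder reaction of a triazine or pyridazine with an alkyne in which dinitrogen leaves in the same kinetic step. From the saddle point the path followed at this level leads down to the aromatic ring and dinitrogen and passes the bicyclic adduct's geometry without stopping at a minimum. The left side holds two molecules. The triazine `CCO[c:9]1nc[cH:6][n:8][n:2]1` is a six-membered ring of three nitrogens and three carbons, with an ethoxy group on one ring carbon. In that ring, C9 carries the ethoxy group and is bonded to N2 and to the unlabelled ring nitrogen. N2 is bonded to N8, and N8 is bonded to C6, which carries a hydrogen. A ring carbon with one hydrogen and no label links C6 to the unlabelled nitrogen. The alkyne `[CH:5]#[C:4]Cc1ccoc1` has a triple bond at the end of its chain: C5 carries a hydrogen and C4 carries a methylene group. That methylene group ties the alkyne to a furan ring, at a ring carbon with no bond to the furan oxygen. The right side also holds two molecules. The larger one, `CCO[c:9]1nc[cH:6][cH:5][c:4]1Cc1ccoc1`, is a pyridine, a six-membered ring of one nitrogen and five carbons. Each new bond joins a triazine carbon to an alkyne carbon: C9, with its ethoxy group, meets the methylene-bearing C4, and C6, with its hydrogen, meets the hydrogen-bearing C5. C4-C5, a triple bond in the alkyne, is a ring bond of the pyridine. The other product, `[N:8]#[N:2]`, is dinitrogen, and its triple bond joins N2 and N8, the two triazine ring atoms that end up outside the pyridine ring. Each reaction energy is taken between the separate, relaxed molecules of the two sides; one set of geometries, optimised at B3LYP-D3(BJ)/def2-SVP, serves both levels; electronic energies in the gas phase are used throughout. At M06-2X/def2-TZVP this step's reaction energy is -98.6 kcal/mol; at ωB97M-V/def2-TZVP it is -100.3 kcal/mol; that is a shift of -1.7 kcal/mol. Within the class, over 296 counted steps, the median shift is -1.4 kcal/mol, with eight of ten between -1.8 kcal/mol and -0.9 kcal/mol; among those counted, this step lies inside that span. For a further step in this class, the class's rule gives that step's reaction energy at ωB97M-V/def2-TZVP as the one at M06-2X/def2-TZVP less 1.4 kcal/mol, with a margin of 0.5 kcal/mol (how far that span reaches from its median); that margin is on the change of level alone. Applied to this step, the rule turns -98.6 kcal/mol into -100.0 kcal/mol (less 1.4 kcal/mol), where ωB97M-V/def2-TZVP gives -100.3 kcal/mol, 0.3 kcal/mol away, inside the margin; the rule aside, 1.7 kcal/mol separates the value at M06-2X/def2-TZVP from the value at ωB97M-V/def2-TZVP.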